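`COC(=O)[N:1]=[N+:5]=[N-:4].CC(=O)N[C:2](C)=[CH2:8]`

The ring to watch has five atoms: N1, N5, N4, C2 and C8. The step as drawn: `COC(=O)[N:1]=[N+:5]=[N-:4].CC(=O)N[C:2](C)=[CH2:8]>>COC(=O)[N:1]1[N:5]=[N:4][C@@:2](C)(NC(C)=O)[CH2:8]1`.

The step drawn here, read from left to right, is a 1,3-dipolar cycloaddition of an azide to an alkene.

Partner A is `COC(=O)[N:1]=[N+:5]=[N-:4]`, which bears N1, N4 and N5, and partner B is `[CH2:8]=[C:2](C)NC(C)=O`, which bears C2 and C8.

Reading the drawing, N1 carries the methyl ester group, N5 is the middle nitrogen and N4 is the bare terminal nitrogen. On the other side, C8 is the methylene end of the alkene, while C2 carries a methyl group and the acetamido group. Two bonds form: N1 closes onto C8 and N4 closes onto C2. No bond breaks in the drawing, but N1-N5 drops to a single bond and C8-C2 drops to a single bond.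

That leaves several things open. How long are the two new contacts at the saddle point? Which of them has come further? Does charge pass between the partners, and which way? How high is the climb, and where does the step end?

Lengths come first. The optimised saddle point has 2.09 Å for N1-C8 and 2.22 Å for N4-C2 at the transition state. For comparison, the closed ring has N1-C8 at 1.46 Å at the product end of the path and N4-C2 at 1.51 Å.

A note to self on terms: by bond order is meant the Wiberg bond order in the IAO basis, by charge the IAO charge, at B3LYP-D3(BJ)/def2-SVP. Now for the two new bonds. N1-C8 has covered 37% of the way to its product bond order at the transition state, and N4-C2 has covered 33% of the way to its product bond order. At the transition state, N1-C8 and N4-C2 are about equally far along, with a synchronicity of 0.94 at the transition state.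

What about the remaining bonds of the ring? The same structure has N1-N5 with a bond order of 1.34 at the transition state, C8-C2 with a bond order of 1.47 and N5-N4 with a bond order of 2.15.

Where does this point lie between the two ends? The two forming bonds have made 35% of their change in bond order on average, and the saddle point is early. Along the path the bonds change in one stage.

Next, the direction of charge flow. Partner A has taken up 0.12 e of charge at the transition state, and partner B has given up 0.12 e of charge at the transition state. At the methylene end, the calculation has C8 with a charge of -0.36 e at the reactant end of the path and C8 with a charge of -0.25 e at the transition state.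

Energies are the last thing to pin down, starting with the convention: here the level is ωB97M-V/def2-TZVP//B3LYP-D3(BJ)/def2-SVP in the gas phase, energies are told in free energy (harmonic, 1 M) and a barrier is measured from the complex of the two partners, save where something else is named. For the climb itself, the calculation gives a barrier of 31.4 kcal/mol above the complex of the two partners, in free energy (harmonic, 1 M) at ωB97M-V/def2-TZVP//B3LYP-D3(BJ)/def2-SVP in the gas phase. The step ends with a reaction energy that comes to -17.4 kcal/mol between the minima at the two ends of the path, in free energy (harmonic, 1 M) at ωB97M-V/def2-TZVP//B3LYP-D3(BJ)/def2-SVP in the gas phase.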